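Question: for the step `[H]/N=[C:7](\C)[NH2:6].N[CH:3]=[O:4]>>[H]/N=[C:7](\C)[O:4][CH:3](N)[NH2:6]`, what did a forecast made from the structures alone say about the barrier, two bond lengths and the position of the transition state, and what does the calculation give for each?

The forecaster could see the two reactants, `[H]/N=[C:7](\C)[NH2:6]` and `N[CH:3]=[O:4]`, the single product `[H]/N=[C:7](\C)[O:4][CH:3](N)[NH2:6]`, the bonds that change, the method and the medium. It saw no energy, no distance and no bond order. The drawn structures say this. N6 is the amino nitrogen on C7 in the reactant, and C7 also carries a methyl group and an imine nitrogen. C3 is the formyl carbon, with an amino group and the double bond to O4. In the product N6 sits on C3 and O4 sits on C7. So N6-C3 forms, C7-O4 forms, C7-N6 breaks, and C3-O4 drops to a single bond. The reacting atoms C7, N6, C3 and O4 make a ring of four atoms at the transition state, and the product side is one molecule.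

The forecaster reasoned that the bond between the amidine carbon and its amino nitrogen is short and strong, because it thought the amino lone pair is shared with the neighbouring double bond. It reasoned that the carbonyl group is stabilised in the same manner by its own amino group, and that this stabilisation would have to be given up. The forecaster judged that the two new single bonds would not repay what is given up, so it expected a product well above the reactants. On that ground the forecaster concluded that the transition state should resemble the product. It expected the breaking bond to be long and largely gone, and it expected the new bond from nitrogen to the formyl carbon to be fairly well developed. The forecaster thought the near-square ring would align the orbitals poorly. It held that the methyl group would offer no help and that the oxygen would be a weak nucleophile toward the amidine carbon. From all this the forecaster expected a costly step.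

Now the geometry of the saddle point. The calculation gives N6-C3 at 1.52 Å and C7-O4 at 1.72 Å and C7-N6 at 1.70 Å at the transition state. For what follows, the bond orders are of Wiberg's kind, in the IAO basis and the charges are IAO charges, at B3LYP-D3(BJ)/def2-SVP on the data set's geometries. The calculation gives N6-C3 with a bond order of 0.87 at the transition state, C7-O4 with a bond order of 0.53 and C7-N6 with a bond order of 0.63. The former carbonyl bond appears as C3-O4 with a bond order of 1.04. On how far each bond has come: N6-C3 has made 80% of its change in bond order, and C7-O4 has made 48% of its change in bond order. For the breaking bond, C7-N6 has made 47% of its change in bond order. Over the set, on average the three forming and breaking bonds stand at 58% of their change in bond order. The calculation also gives a synchronicity of 0.81 at the transition state.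

The next question is how high the saddle point stands, and for that a convention is needed: unless something else is named, an energy here is an electronic energy at B3LYP-D3/TZVP in the gas phase, and a barrier is counted from the separate reactants, each as the data set optimised it on its own. The energies are the RGD1 data set's own, at B3LYP-D3/TZVP; the set assigned the saddle point to this reaction with a trained classifier and reports no path followed from it at a DFT level; bond orders and charges are ours, at B3LYP-D3(BJ)/def2-SVP on the data set's geometries. The calculation gives a barrier of 57.8 kcal/mol in electronic energy at B3LYP-D3/TZVP in the gas phase (above the separate reactants, each as the data set optimised it on its own). Between the two sides it gives a reaction energy of 10.0 kcal/mol in electronic energy at B3LYP-D3/TZVP in the gas phase (between the molecules of the two sides, each as the data set optimised it on its own). For the back reaction it gives a reverse barrier of 47.8 kcal/mol in electronic energy at B3LYP-D3/TZVP in the gas phase (above the product as the data set optimised it on its own).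

The verdicts follow, item by item. On the height: the blind forecast of 50.0 kcal/mol for the barrier in electronic energy at B3LYP-D3/TZVP in the gas phase (above the separate reactants, each as the data set optimised it on its own) came out 7.8 kcal/mol too low. On the forming bond: the blind forecast of 1.80 Å for N6-C3 at the transition state came out 0.28 Å too long. On the breaking bond: the forecast of 1.90 Å for C7-N6 came out 0.20 Å too long. On where the saddle point lies between the two sides: the blind forecast that the transition state would be late does not hold: the saddle point is central.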